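`C[C@@H:3]1O[C@@:8]1(O)[C@H:5](O)[CH:4]=O`

Reading the drawing for my notes: C3 bears a methyl group and one hydrogen, C8 a hydroxyl group, C5 a hydroxyl group and one hydrogen, and C4 is the carbon of an aldehyde group bonded to C5: `C[C@@H:3]1O[C@@:8]1(O)[C@H:5](O)[CH:4]=O>>C[C@H:3](O/[C:8](O)=[CH:5]/O)[CH:4]=O`. In this step, as in every member of its class, a carbon-carbon bond forms, two carbon-carbon bonds break and a carbon-carbon single bond becomes a double bond; the members are steps that start from one molecule, all from two public data sets and recomputed here. Membership goes by the changing bonds and by which of them share an atom, not by what else the molecule bears; the largest member has 10 non-hydrogen atoms.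

The reactant is built on a three-membered ring of C3, C8 and one oxygen, and C5 stands on C8 outside that ring. C3 and C4 share no bond in the reactant; C8 and C5 link them along the carbon chain. In the step, C3-C4 forms, C8-C3 breaks and C5-C4 breaks. C8-C5 rises to a double bond. At the saddle point the reacting atoms C3, C4, C5 and C8 form a ring of four atoms. The product is an open chain in which the former ring oxygen bridges C3 and C8. C3 now bears the aldehyde group and that bridging oxygen, next to its methyl group and hydrogen. The new double bond joins C8, which bears the bridging oxygen and a hydroxyl group, to C5, which bears a hydroxyl group and one hydrogen.

The two barriers told here count from the minimum at the reactant end of the path; in this class one molecule passes through the saddle point; all at B3LYP-D3(BJ)/def2-SVP in the gas phase, the geometries and harmonic frequencies too. The zero-point energy is the vibrational energy left at absolute zero; the saddle point's share less the starting point's is added to the electronic barrier. A correction of -1.0 kcal/mol leads from this step's barrier of 49.6 kcal/mol in electronic energy to 48.6 kcal/mol with zero-point energy. -2.8 kcal/mol is the median correction over 406 of the class's steps, and -3.8 kcal/mol to -2.0 kcal/mol holds four in five of them; the step told here lies over that range. For a further step of the class: its electronic barrier less 2.8 kcal/mol, margin 1.0 kcal/mol: enough in at least four of five counted steps. Here: 46.8 kcal/mol with the median correction, 48.6 kcal/mol by the calculation: 1.8 kcal/mol apart, outside the margin.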